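`CC(=O)OCOC(=O)[N:5]=[S@:4](C)[CH2:6][CH3:7]`

One bond has to be made, H7-N5, and two have to be broken, H7-C7 and C6-S4, in the reaction as drawn: `CC(=O)OCOC(=O)[N:5]=[S@:4](C)[CH2:6][CH3:7]>>[CH2:7]=[CH2:6].CC(=O)OCOC(=O)[NH:5][S:4]C`.

The step drawn here, read from left to right, is a syn elimination of a sulfilimine over five centres, the nitrogen taking the beta hydrogen, giving an alkene and a sulfenamide.

On the left stands a single molecule, the sulfilimine. Its sulfur, S4, carries three groups: a methyl group, an ethyl group bonded through C6, and N5, drawn with a double bond to sulfur. The drawing marks S4 as a stereocentre. C6 is the methylene carbon of the ethyl group, and C7 is its terminal methyl carbon, which holds H7 among its three hydrogens. N5 bears no hydrogen on this side; its other substituent is a carbonyl carbon, whose single-bonded oxygen leads through a methylene group to the oxygen of an acetate ester. On the right stand two molecules. One is ethylene, made of C6 and C7 alone, each a methylene end, and C7-C6 rises to a double bond. The other is the sulfenamide, in which S4 has two neighbours, the methyl group and N5, each joined by a single bond, and carries no stereo mark. N5 there has three neighbours: S4, the carbonyl carbon and the former H7.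

Each reaction energy is taken between the separate, relaxed molecules of the two sides; the energies are electronic, in the gas phase; the two levels differ in how the energy is computed, not in the structures: the geometries are those of B3LYP-D3(BJ)/def2-SVP.

This step's reaction energy is -2.9 kcal/mol at B3LYP-D3(BJ)/def2-SVP and 0.9 kcal/mol at ωB97M-V/def2-TZVP: a shift of +3.8 kcal/mol; the two levels give the reaction energy opposite signs.

Among the 95 steps counted for this class, shifts run from +3.8 kcal/mol to +5.8 kcal/mol in eight cases of ten, with a median of +4.6 kcal/mol; this step is among those counted and lies at the lower end of that span.

Given a further step of the class, add 4.6 kcal/mol to the value at B3LYP-D3(BJ)/def2-SVP, and the result estimates that step's reaction energy at ωB97M-V/def2-TZVP, with a margin of 1.2 kcal/mol, that span's farthest reach from its median; such a margin covers the move from one level to the other and says nothing of the error left at the second.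

On this step: -2.9 kcal/mol plus 4.6 kcal/mol gives 1.7 kcal/mol, where ωB97M-V/def2-TZVP gives 0.9 kcal/mol; the two values lie 0.8 kcal/mol apart, inside the margin; the rule aside, 3.8 kcal/mol separates the value at B3LYP-D3(BJ)/def2-SVP from the value at ωB97M-V/def2-TZVP.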